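`c1(oc([C@@H]([C:4]#[CH:2])O)cc1)-c1c2c(cccc2)n(Cc2ccccc2)n1.c1cc(ccc1F)C[N:3]=[N+:6]=[N-:7]`

C2-N3 and C4-N7 are the bonds to be made in `c1(oc([C@@H]([C:4]#[CH:2])O)cc1)-c1c2c(cccc2)n(Cc2ccccc2)n1.c1cc(ccc1F)C[N:3]=[N+:6]=[N-:7]>>O[C@H]([c:4]1[n:7][n:6][n:3](Cc2ccc(cc2)F)[cH:2]1)c1oc(-c2nn(c3c2cccc3)Cc2ccccc2)cc1`. In kind, the step is a cycloaddition of an azide to a terminal alkyne that gives the 1,4-triazole.

Read the drawing atom by atom. C2 is the terminal alkyne carbon and carries the hydrogen. C4 is the inner alkyne carbon, joined to a carbon that holds the hydroxyl group and the furan ring. That furan in turn bears a fused bicyclic ring with a benzyl group on nitrogen. On the azide, N3 carries the methylene of the fluorobenzyl group, N6 is the central nitrogen with the formal positive charge, and N7 is the terminal nitrogen with the formal negative charge.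

The drawing pairs the nitrogen that bears the methylene with the terminal alkyne carbon, and the terminal nitrogen with the carbon that bears the side chain. The product holds a new five-membered ring. C2-C4, N3-N6 and N6-N7 remain as bonds in the product, all of them inside that ring.

What does the transition state look like? Are C2 and N3 as close as C4 and N7, or is one pair closer? How much of the triple bond and of the azide's bonds is left there? The neural network potential OrbMol v2 supplied both energies and geometries. The potential was trained to match ωB97M-V with def2-TZVPD. A small network taught on like steps at the potential's target DFT level corrected geometries and energies alike.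

C2-N3 in the transition state, 2.11 Å, is shorter than C4-N7, 2.17 Å. Next to those lengths stand C2-N3 at 1.35 Å at the path's end and C4-N7 at 1.35 Å at the end of the path.

Lengths alone give no measure of how far each bond has changed, and for that, GFN2-xTB yielded charges and Wiberg bond orders. The new bonds carry a C2-N3 bond order of 0.27 in the transition structure and a C4-N7 bond order of 0.27. For the alkyne link the computation returns a C2-C4 bond order of 2.59. The azide shows an N3-N6 bond order of 1.47 and an N6-N7 bond order of 2.09.

What remains is the energy. On energies, the zero is the partners' complex, in gas-phase electronic energy.

How high is the barrier? The climb comes out as an activation barrier of 26.8 kcal/mol. And the product side? For the whole step the computation shows a reaction energy that comes to -72.7 kcal/mol from the first minimum to the last. The start is one located arrangement of the partners, in one conformer, which need not be the lowest.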